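Which bonds have to be made, and which broken? Read `[CH:3]#[N+:8][NH-:7].CC[C:4](C)=[CH2:6]>>CC[C@:4]1(C)[CH:3]=[N:8][NH:7][CH2:6]1` and you find the answer: C3-C4 and N7-C6 form, C4-C6 drops to a single bond, and C3-N8 goes from triple to double.

The step drawn here, read from left to right, is a 1,3-dipolar cycloaddition of a nitrile imine to an alkene.

Now take the left side. The nitrile imine `[CH:3]#[N+:8][NH-:7]` is a chain of three heavy atoms: C3 carries one hydrogen and is triple-bonded to N8, and N8 is bonded to N7, which also carries one hydrogen. Where do you find the formal charges? N8 is drawn with a plus charge and N7 with a minus charge. The alkene `[CH2:6]=[C:4](C)CC` has a methylene end at C6, while C4 bears a methyl group and an ethyl group. What do you get on the right? The product `CC[C@:4]1(C)[CH:3]=[N:8][NH:7][CH2:6]1` is a neutral ring of five atoms, in the order C3, N8, N7, C6, C4, and C4 is drawn as a stereocentre with one configuration.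

One set of geometries, optimised at B3LYP-D3(BJ)/def2-SVP, serves both levels; all energies are electronic energies in the gas phase; by reaction energy is meant the difference between the separate, relaxed molecules of the two sides. From M06-2X/def2-TZVP to ωB97M-V/def2-TZVP this step's reaction energy goes from -62.6 kcal/mol to -65.6 kcal/mol; that is a shift of -3.0 kcal/mol. In this class, with 323 steps counted, the shift has its median at -3.4 kcal/mol; -4.1 kcal/mol to -2.9 kcal/mol holds eight of ten; among those counted, this step lies inside that span. As to a further step of the class, the reaction energy at ωB97M-V/def2-TZVP is estimated as the one at M06-2X/def2-TZVP less 3.4 kcal/mol, give or take 0.7 kcal/mol (how far the span above reaches from its median); it is the shift's spread that the margin measures: how near either level comes to the true value is another matter. For this step the rule yields -62.6 kcal/mol less 3.4 kcal/mol, that is -66.0 kcal/mol; the value computed at ωB97M-V/def2-TZVP is -65.6 kcal/mol, a gap of 0.4 kcal/mol, inside the margin.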